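Let us put on the board what the forecaster could see, and what not. It had the reactant `NN[N:5]([CH3:2])[CH2:1]C[C:7](N)=[CH2:9]` and the two products `N[C:7]1([CH3:9])C[CH2:1]1` and `NN[N:5]=[CH2:2]`, and it had the list of bonds that change. It had no geometry, no bond order and no energy from any calculation.

We read the drawing ourselves before we go on. In the reactant N5 carries the methyl carbon C2, the methylene carbon C1 and a chain of two further nitrogen atoms. C1 is joined through one more methylene group to C7, and C7 bears an amino group and the double bond to C9. In the products, the former H2 sits on C9 as part of a methyl group, and C7 and C1 share a three-membered ring. So C9-H2 forms and C7-C1 forms, while H2-C2 breaks and C1-N5 breaks. C2-N5 rises to a double bond, and C7-C9 drops to a single bond. The reacting atoms form a ring of six atoms at the transition state.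

Now the forecast. The forecaster reasoned that cleaving a carbon-nitrogen single bond would be costly. It also expected part of the cost of the small ring to be present at the saddle point, since C1 would have to bend back toward C7. The forecaster judged that taking a hydrogen from a plain methyl carbon would be demanding as well. On the helping side, the forecaster thought that the lone pairs next to N5 would support the emerging imine, and that the amino group on C7 would make C9 ready to accept H2. It expected these helps to be small, so the barrier should come out above that of ordinary pericyclic hydrogen shifts. For the geometry, the forecaster expected C1-N5 to be much stretched, and it expected H2 to lie roughly between its two carbons. The forecaster concluded that the transition state should be central, since the cleavage and the ring cost would both be partly developed and the product would itself be costly.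

Bond orders (Wiberg, IAO basis) and IAO charges are ours, at B3LYP-D3(BJ)/def2-SVP on the geometries of the RGD1 data set. The saddle point and the energies are that set's own: electronic energies at B3LYP-D3/TZVP in the gas phase, each side as the set optimised it, each molecule on its own. The set assigned the saddle point to this reaction with a trained classifier, and it reports no path followed from it at a DFT level.

We begin with the hydrogen. The optimised saddle point has C9-H2 at 1.49 Å at the transition state and H2-C2 at 1.27 Å. On the forming bond to hydrogen: the forecast of 1.40 Å for C9-H2 was 0.09 Å too short, which counts as a hit.

Next we look at the two bonds of C1. Here the geometry shows C7-C1 at 2.15 Å and C1-N5 at 2.43 Å. The forecast of 2.20 Å for C1-N5 was 0.23 Å too short.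

How far has each bond come in bond order? For the two breaking bonds, the bond order of C1-N5 at the transition state, 0.38, is smaller than that of H2-C2, 0.57. For the two forming ones, the bond order of C9-H2 at the transition state, 0.35, and that of C7-C1, 0.34, are about the same. Turned into shares of the change, C1-N5 stands at 62% of its change in bond order at the transition state, and C9-H2, C7-C1 and H2-C2 are about equally far along at the transition state. We also note that on average the four forming and breaking bonds stand at 43% of their change in bond order at the transition state. As to where the saddle point sits between the two sides, the blind forecast that the transition state would be central holds: the transition state is central.

What remains is the energy. The products come with a reaction energy that comes to 21.5 kcal/mol. For the way back we have a 65.7 kcal/mol reverse barrier above the separate products. In the forward direction the calculation finds a barrier above the reactant that comes to 87.2 kcal/mol. Against that number, the blind forecast of 55.0 kcal/mol for the barrier was 32.2 kcal/mol too low.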